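How far does the barrier of the step `C[N:9]=[N+:3]=[N-:2].CC(=O)OC[C:1]1=[CH:4]CCC1>>CC(=O)OC[C@:1]12CCC[C@H:4]1[N:9](C)[N:3]=[N:2]2` differ from level to level when the optimised structures are kept?

At the saddle point the reacting atoms N9, N3, N2, C1 and C4 form a ring of five atoms. The step drawn here, read from left to right, is a 1,3-dipolar cycloaddition of an azide to an alkene. The azide `C[N:9]=[N+:3]=[N-:2]` brings the chain N9, N3, N2, with a methyl group on N9. The alkene `CC(=O)OC[C:1]1=[CH:4]CCC1` has its double bond C4-C1 in a ring of five carbon atoms; C1 carries the methylene group that bears the acetate ester, and C4 carries one hydrogen. Two bonds form in the same step: N9-C4 and N2-C1. C4-C1 drops to a single bond, and N9-N3 drops to a single bond. In the product `CC(=O)OC[C@:1]12CCC[C@H:4]1[N:9](C)[N:3]=[N:2]2`, N9 carries the methyl group and is bonded to C4 and N3, while N2 is bonded to C1.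

The saddle point and the minima on both sides were optimised at B3LYP-D3(BJ)/def2-SVP in gas phase. Two other levels, B3LYP/6-31G(d) and ωB97X-D/6-311+G(d,p), are single points on those optimised structures. What does each of them do to the barrier, how high is the barrier at each level, and what reaction energy belongs to each?

Here the level is B3LYP-D3(BJ)/def2-SVP in the gas phase, energies are told in electronic energy and a barrier is measured from the separated molecules, save where something else is named. For the first single-point level, going from B3LYP-D3(BJ)/def2-SVP to B3LYP/6-31G(d)//B3LYP-D3(BJ)/def2-SVP, in electronic energy in the gas phase, raises the barrier, counted from the separated molecules, by 7.6 kcal/mol. For the second single-point level, going from B3LYP-D3(BJ)/def2-SVP to ωB97X-D/6-311+G(d,p)//B3LYP-D3(BJ)/def2-SVP, in electronic energy in the gas phase, raises the barrier, counted from the separated molecules, by 5.7 kcal/mol.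

How high, then, is the barrier at each level? The calculation gives the step a barrier that comes to 10.3 kcal/mol in electronic energy above the separated molecules at B3LYP-D3(BJ)/def2-SVP in the gas phase. The first single point yields a barrier that comes to 17.9 kcal/mol in electronic energy above the separated molecules at B3LYP/6-31G(d)//B3LYP-D3(BJ)/def2-SVP in the gas phase. The second single point comes out with a barrier that comes to 16.0 kcal/mol in electronic energy above the separated molecules at ωB97X-D/6-311+G(d,p)//B3LYP-D3(BJ)/def2-SVP in the gas phase.

What separates the two sides of the step? The optimised structures carry a -33.9 kcal/mol reaction energy in electronic energy between the separate, relaxed molecules of the two sides at B3LYP-D3(BJ)/def2-SVP in the gas phase. The first single point yields a -25.9 kcal/mol reaction energy in electronic energy between the separate, relaxed molecules of the two sides at B3LYP/6-31G(d)//B3LYP-D3(BJ)/def2-SVP in the gas phase. The second single point comes out with a -36.9 kcal/mol reaction energy in electronic energy between the separate, relaxed molecules of the two sides at ωB97X-D/6-311+G(d,p)//B3LYP-D3(BJ)/def2-SVP in the gas phase.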